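In `[H]/[N:3]=[N:7]\[N:9]=[CH:8]/[CH2:5][CH3:4]>>[H]/[N:3]=[N+:7](\[N:9]=[CH:8]/[CH2-:5])[CH3:4]`, the bond C4-N7 has to be made and the bond C5-C4 has to be broken. The bonds that change in this step: a carbon-nitrogen bond forms and a carbon-carbon bond breaks; the members of its class, steps that start from one molecule, drawn from two public data sets and recomputed here, share this pattern. Membership goes by the changing bonds and by which of them share an atom, not by what else the molecule bears; the largest member has 10 non-hydrogen atoms. The reactant is an open, uncharged chain of six non-hydrogen atoms, three nitrogens in a row followed by three carbons. At one end stands N3, which bears one hydrogen and is doubly bonded to N7. N7 bears no hydrogen and has a single bond to N9, and N9 in turn is doubly bonded to C8. C8 bears one hydrogen and has a single bond to C5, a methylene carbon. C5 carries C4, the carbon of a methyl group with its three hydrogens, at the other end of the chain. Along that chain, the two atoms of the new bond, C4 and N7, stand four bonds apart. The product has its methyl group on nitrogen: C4-N7 is the new bond, and N7 now has three neighbours, N3, N9 and C4, and bears a formal positive charge. With C5-C4 lost, C5 is a terminal methylene carbon whose one non-hydrogen neighbour is C8, and it bears a formal negative charge. At the saddle point, C4, C5, C8, N9 and N7 form a ring of five atoms, and N3 lies outside it. The two barriers are taken from the minimum at the reactant end of the path; one level serves throughout, B3LYP-D3(BJ)/def2-SVP, for geometries and harmonic frequencies too; free energies are for an ideal gas at 1 atm, 298.15 K; in this class one molecule passes through the saddle point. A free energy of activation holds more than the electronic barrier: the changes in zero-point energy and thermal enthalpy, and the entropy change times minus the temperature. For this step the calculation gives 65.0 kcal/mol in electronic energy and 65.2 kcal/mol in free energy: its correction is +0.2 kcal/mol. Over 250 counted steps of the class: a median correction of -2.0 kcal/mol, -3.3 kcal/mol to -1.3 kcal/mol for four in five; this step's correction lies over that range. With only the electronic barrier of a further step in hand: take off 2.0 kcal/mol, keep 1.3 kcal/mol as margin; at least four of five counted steps lay inside. Here: 65.0 kcal/mol less 2.0 kcal/mol leaves 63.0 kcal/mol, against 65.2 kcal/mol computed: 2.2 kcal/mol apart, outside the margin. With the geometries unchanged, a better level, ωB97M-V/def2-TZVP, gives this step an electronic barrier of 74.9 kcal/mol.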